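`CC(C)[C@:7](C)([CH3:6])[Se@@:1](C)=[O:8]`

This case turns on two neighbouring atoms, C7 and Se1. C7 is a fully substituted carbon that carries no hydrogen: it bears a methyl group, an isopropyl group, the methyl carbon C6 and the selenium atom Se1. Se1 bears a methyl group of its own and the oxygen atom O8, drawn with a double bond. The hydrogen H6 is bonded to C6. The atoms H6, C6, C7, Se1 and O8 thus form a chain in the drawing. The reaction as drawn is `CC(C)[C@:7](C)([CH3:6])[Se@@:1](C)=[O:8]>>CC(C)[C:7](C)=[CH2:6].C[Se:1][OH:8]`. As drawn, from left to right, this step is a selenoxide syn elimination.

The drawing marks three bonds that form or break. H6-O8 forms, H6-C6 breaks, and C7-Se1 breaks. C6-C7 rises to a double bond, and Se1-O8 drops to a single bond. On the other side, Se1 keeps its methyl group and O8, which now carries the former H6. The drawing leaves open where on the path the transition state lies and how the changes in these bonds run relative to one another.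

To follow the path, two conventions are needed. Charges are IAO charges and bond orders are Wiberg bond orders in the IAO basis. Unless something else is named, an energy here is an electronic energy at B3LYP-D3(BJ)/def2-SVP in the gas phase, and a barrier is counted from the minimum at the reactant end of the path.

The atoms to watch are H6, with its two partners C6 and O8, and the pair C7 and Se1. 27% into the stretch of the path in which the bonds change, the electronic energy at B3LYP-D3(BJ)/def2-SVP in the gas phase stands at 10.1 kcal/mol above the minimum at the reactant end of the path; H6-O8 is 1.80 Å long (bond order 0.10), H6-C6 is 1.12 Å long (0.84), C7-Se1 is 2.41 Å long (0.62).

Where on the path does the transition state lie? The transition state lies at 54% of the stretch of the path in which the bonds change. In the calculation this saddle point carries a 16.4 kcal/mol barrier in electronic energy above the minimum at the reactant end of the path at B3LYP-D3(BJ)/def2-SVP in the gas phase. Next to that figure stands a 24.4 kcal/mol barrier in electronic energy above the minimum at the reactant end of the path at ωB97M-V/def2-TZVP//B3LYP-D3(BJ)/def2-SVP in the gas phase.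

How far have the forming and breaking bonds come at this saddle point? The three forming and breaking bonds have made 46% of their change in bond order at the transition state, on average: by that measure (under 40% early, over 60% late) it is central; where it lies on the way, in per cent of the stretch, is another measure. Which of the two bonds to H6 has come further at the transition state? H6-C6 and H6-O8 are about equally far along at the transition state. And do H6-C6 and H6-O8 change together or one after the other along the path? Along the path H6-C6 and H6-O8 change together. H6-C6 is half changed at 55% of the stretch of the path in which the bonds change, and H6-O8 is half changed at 56% of that stretch. Turning to the selenium atom, C7-Se1 is half changed at 54% of that stretch. The path has a single stage.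

Beyond the saddle point the atoms to read are the same: H6, C6, O8, C7 and Se1. 98% into the stretch of the path in which the bonds change, the electronic energy at B3LYP-D3(BJ)/def2-SVP in the gas phase stands at 0.7 kcal/mol above the minimum at the reactant end of the path; H6-O8 is 0.99 Å long (bond order 0.79), H6-C6 is 1.90 Å long (0.08), C7-Se1 is 2.91 Å long (0.07). At 98% of that stretch the path is not yet at its end: the energy there lies 7.1 kcal/mol above the minimum at the product end of the path. The calculation gives a reaction energy of -6.4 kcal/mol in electronic energy between the minima at the two ends of the path at B3LYP-D3(BJ)/def2-SVP in the gas phase.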